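In the alkyne `COc1ccccc1[C:4]#[C:3]C`, C4 carries a phenyl ring with a methoxy group on the ortho position, and C3 carries a methyl group. In `[CH:9]#[N+:7][CH2-:1]`, C9 bears one hydrogen and a triple bond to N7, which holds the formal positive charge, while C1 is a methylene end with the formal negative charge. The step as drawn is `[CH:9]#[N+:7][CH2-:1].COc1ccccc1[C:4]#[C:3]C>>COc1ccccc1[C:4]1=[C:3](C)[CH2:1][N:7]=[CH:9]1`. The step drawn here, read from left to right, is a 1,3-dipolar cycloaddition of a nitrile ylide to an alkyne. Two bonds form: C9-C4 forms between the hydrogen-bearing end of the ylide and the aryl-bearing alkyne carbon, and C1-C3 forms between the methylene end and the methyl-bearing alkyne carbon. C4-C3 is a triple bond in the alkyne and a double bond in the product `COc1ccccc1[C:4]1=[C:3](C)[CH2:1][N:7]=[CH:9]1`. That product is a five-membered ring of four carbons and one nitrogen, with no formal charge on any atom. Between N7 and C9 the drawing has a double bond, and C1 in the ring is a methylene group between N7 and C3. Every barrier is taken from the separated molecules; nothing was optimised in a solvent model: the gas-phase geometries are kept, and the energy in such a model is computed on them as they are; one level serves throughout, B3LYP-D3(BJ)/def2-SVP, and the energies are electronic. This step's barrier stands at 9.2 kcal/mol in the gas phase and at 11.5 kcal/mol in a conductor-like polarizable continuum model of acetonitrile; the shift with the change of medium is +2.3 kcal/mol. Taking the 305 counted steps of the class together, the median shift of the barrier is +1.8 kcal/mol; eight of ten lie between +1.1 kcal/mol and +2.6 kcal/mol; this step belongs to those counted and lies within that span. For a further step that belongs to this class, the estimate of the barrier in the conductor-like model of acetonitrile is the value in the gas phase plus 1.8 kcal/mol; the margin that goes with the estimate is 0.8 kcal/mol (so far does the span reach from its median); the margin is on the shift alone, not on how true the continuum model is. On the present step 9.2 kcal/mol plus 1.8 kcal/mol comes out at 11.0 kcal/mol, and the calculation in the conductor-like model of acetonitrile has 11.5 kcal/mol, so that 0.5 kcal/mol lies between the two, inside the margin; without the 1.8 kcal/mol of the rule the gap is 2.3 kcal/mol.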